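The question: what barrier, what lengths of the two forming bonds and what position of the transition state belong to the step `CCC(=O)[N-:1][N+:4](C)=[CH2:7].O=C(C(F)(F)F)[CH:5]=[CH2:3]>>CCC(=O)[N:1]1[N:4](C)[CH2:7][CH2:3][C@@H:5]1C(=O)C(F)(F)F`?

The forecaster thought at once that the trifluoromethyl group on the carbonyl would make the alkene strongly electron-poor. The step drawn here, read from left to right, is a 1,3-dipolar cycloaddition of an azomethine imine to an alkene. Partner A is `[CH2:7]=[N+:4](C)[N-:1]C(=O)CC`, which bears N1, N4 and C7, and partner B is `[CH2:3]=[CH:5]C(=O)C(F)(F)F`, which bears C3 and C5. N1 bears the propanoyl group and the formal negative charge. N4 bears the methyl group and the formal positive charge, and a double bond joins it to C7. C3 is the methylene end of the alkene, and C5 bears the trifluoroacetyl group. Two bonds form, C7-C3 and N1-C5. C7-N4 drops to a single bond, and C3-C5 drops to a single bond. The nitrogen-nitrogen bond stays in place on both sides of the arrow, and so do the two carbonyl groups. The product is drawn with a five-membered ring, which holds two nitrogen atoms side by side and three carbon atoms.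

With these structures in view, one would expect the step to be governed by donation from the dipole into the alkene. The forecaster reasoned that the negative charge on N1 should be damped by conjugation with the neighbouring propanoyl group, and so mistook C7 for the most nucleophilic end of the dipole, which in an azomethine imine is the terminal nitrogen, N1. It judged that C3 would be the most electrophilic alkene carbon. From that pairing the forecaster expected C7-C3 to lead at the transition state and to be clearly the shorter of the two forming bonds. N1-C5 was thought to lag, since N1 should, on that mistaken view of the dipole, be less nucleophilic, and should have to bond to the more substituted carbon beside the trifluoroacetyl group. The forecaster concluded that a reactive dipole meeting a strongly activated alkene would need a small electronic barrier. It also expected an early transition state, with both forming bonds still long.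

The geometry of the saddle point comes next. This saddle point has the exo shape, with trifluoroacetyl as the reference group, and it is s-cis: the carbonyl group on C5 has its oxygen on the same side of its bond to C5 as the double bond C3-C5. The optimised structure has C7-C3 measuring 2.08 Å at the transition state. The forecast of 2.15 Å for C7-C3 is 0.07 Å longer than the calculated value and counts as a hit. At the other end of the dipole, the same structure has N1-C5 measuring 2.64 Å. The forecast of 2.55 Å for N1-C5 is 0.09 Å shorter than the calculated value and counts as a hit. For comparison, the path ends with C7-C3 measuring 1.54 Å at the product end of the path and N1-C5 measuring 1.46 Å.

How far have the bonds come at that point? The charges are IAO charges and the bond orders are of Wiberg's kind, in the IAO basis, at B3LYP-D3(BJ)/def2-SVP. The saddle point carries a bond order of 0.43 for C7-C3 at the transition state and a bond order of 0.16 for N1-C5. The bonds drawn double carry a bond order of 1.33 for C7-N4 and a bond order of 1.49 for C3-C5. C7-C3 stands at 43% of its change in bond order, and N1-C5 stands at 16% of its change in bond order. On average the two forming bonds stand at 29% of their change in bond order. The blind forecast that the transition state would be early holds: the transition state is early. At the transition state, N1-C5 is less advanced than C7-C3, with a synchronicity of 0.54 at the transition state. As for the course of the reaction, the path runs in two stages through a single transition state, with no minimum between them. Along the path C7-C3 changes before N1-C5.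

Energies remain. What follows is electronic energy at ωB97M-V/def2-TZVP on geometries from B3LYP-D3(BJ)/def2-SVP in the gas phase, with each barrier counted from the separated molecules, wherever nothing else is named. The frontier orbitals of the two partners come first, and they include the HOMO of partner A at -6.2 eV at B3LYP-D3(BJ)/def2-SVP and the LUMO of partner B at -2.7 eV at B3LYP-D3(BJ)/def2-SVP. Between the two possible pairings, the gap from the HOMO of partner B to the LUMO of partner A at B3LYP-D3(BJ)/def2-SVP, 6.4 eV, is larger than the gap from the HOMO of partner A to the LUMO of partner B at B3LYP-D3(BJ)/def2-SVP, 3.6 eV. Between the partners themselves, partner A has given up 0.15 e of charge at the transition state, and partner B has taken up 0.15 e of charge at the transition state. To reach the saddle point the partners pay for their change of shape, and the electronic distortion energy of partner A at B3LYP-D3(BJ)/def2-SVP in the gas phase, 12.0 kcal/mol, is larger than that of partner B, 7.1 kcal/mol. Against that payment stands an electronic interaction energy of -21.1 kcal/mol between the two distorted partners at the transition state at B3LYP-D3(BJ)/def2-SVP in the gas phase. Across the whole step, the calculation has a reaction energy that comes to -49.6 kcal/mol between the separate, relaxed molecules of the two sides, in electronic energy at ωB97M-V/def2-TZVP//B3LYP-D3(BJ)/def2-SVP in the gas phase. That leaves the climb itself. In the calculation, the barrier in electronic energy above the separated molecules in the gas phase, always with the saddle point and the minima on both sides as optimised at B3LYP-D3(BJ)/def2-SVP, comes to 5.5 kcal/mol at M06-2X/def2-TZVP, 3.9 kcal/mol at ωB97X-D/6-311+G(d,p) and 5.5 kcal/mol at ωB97M-V/def2-TZVP. The blind forecast of 9.0 kcal/mol for the barrier in electronic energy above the separated molecules at ωB97M-V/def2-TZVP//B3LYP-D3(BJ)/def2-SVP in the gas phase lies 3.5 kcal/mol over the calculated value.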